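We start from the two structures the forecaster looked at, and from the thought they prompted: `O=c1o[cH:4][cH:1][cH:9][cH:7]1.Brc1ccc([CH:6]=[CH2:5])cc1>>O=C1O[C@H:4]2[CH:1]=[CH:9][C@@H:7]1[CH2:5][C@@H:6]2c1ccc(Br)cc1`. The step drawn here, read from left to right, is a Diels-Alder reaction of a 2-pyrone with an alkene. Partner A is `O=c1[cH:7][cH:9][cH:1][cH:4]o1`, which bears C1, C4, C7 and C9, and partner B is `[CH2:5]=[CH:6]c1ccc(Br)cc1`, which bears C5 and C6. The forecaster thought partner A would be a reluctant diene. It reasoned that the ring would have to give up some delocalized stabilization as its ends pyramidalized.

Let us take the drawing slowly before we go on with that reasoning. The ring of partner A has six atoms: the ring oxygen, the carbonyl carbon, and C4, C1, C9 and C7. C4 carries the ring oxygen and C7 carries the carbonyl carbon. In partner B, C6 carries the bromophenyl ring and C5 is a methylene end. Two bonds form, C7-C5 and C4-C6. C9-C1 gains double-bond character, while C7-C9, C1-C4 and C5-C6 drop to single bonds. The ring oxygen and the carbonyl carbon end up as a bridge of the bicyclic lactone.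

Back to the forecaster. The forecaster judged partner B to be an unactivated alkene with a weakly withdrawing aryl group. It reasoned that neither partner would offer strong polarization. It expected a barrier above the one an electron-poor alkene would meet.

For the lengths the forecaster reasoned that the aryl group on C6 would stabilize partial radical or cationic character at that carbon. It mistakenly thought the ring oxygen would make C4 the more electron-rich end, when that oxygen in fact enriches the far end, C7. The forecaster concluded that C7-C5 should be the shorter bond at the saddle point. It expected C4-C6 to remain long. The forecaster reasoned that a short C7-C5 beside a long C4-C6 would put the transition state at the middle of the path.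

Now we turn to the calculation. The path has a single stage, and its saddle point has a single imaginary frequency of 485i cm-1. The optimised structure there has C7-C5 at 2.12 Å at the transition state. The forecast of 2.15 Å for C7-C5 is 0.03 Å longer than the calculated value and counts as a hit. Then comes C4-C6 at 2.24 Å. The forecast of 2.45 Å for C4-C6 is 0.21 Å longer than the calculated value. For scale, we write the finished bonds beside them: C7-C5 at 1.56 Å at the product end of the path and C4-C6 at 1.56 Å.

We want bond orders next, and a word on terms comes with them: by bond order is meant the Wiberg bond order in the IAO basis, by charge the IAO charge, at B3LYP-D3(BJ)/def2-SVP. The two new bonds stand at a bond order of 0.44 for C7-C5 at the transition state and a bond order of 0.35 for C4-C6. C7-C5 stands at 46% of its change in bond order, and C4-C6 stands at 37% of its change in bond order. On average the two forming bonds stand at 42% of their change in bond order, and the calculation assigns a synchronicity of 0.89 at the transition state. Within the ring of partner A we find a bond order of 1.49 for C9-C1 at the transition state, a bond order of 1.33 for C7-C9 and a bond order of 1.35 for C1-C4. In partner B the old double bond shows a bond order of 1.41 for C5-C6. The blind forecast that the transition state would be central holds: this is a central transition state.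

What does it cost to reach this structure? For that we need energies. Barriers are counted from the separated molecules; unless something else is named they are given in electronic energy with zero-point energy, in the gas phase, at ωB97M-V/def2-TZVP//B3LYP-D3(BJ)/def2-SVP. We begin with the frontier orbitals of the separate molecules. Partner A has the HOMO of partner A at -6.7 eV at B3LYP-D3(BJ)/def2-SVP and the LUMO of partner A at -1.9 eV at B3LYP-D3(BJ)/def2-SVP. Partner B has the HOMO of partner B at -6.3 eV at B3LYP-D3(BJ)/def2-SVP and the LUMO of partner B at -1.4 eV at B3LYP-D3(BJ)/def2-SVP. The gap from the HOMO of partner B to the LUMO of partner A at B3LYP-D3(BJ)/def2-SVP, 4.4 eV, is smaller than the gap from the HOMO of partner A to the LUMO of partner B at B3LYP-D3(BJ)/def2-SVP, 5.3 eV.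

Next we write the bending of the two molecules and their contact on the board. The 22.5 kcal/mol of electronic energy to distort partner A, the 11.3 kcal/mol of electronic energy to distort partner B and the electronic interaction energy of -19.2 kcal/mol between them add up to the barrier of 14.6 kcal/mol in electronic energy above the separated molecules at B3LYP-D3(BJ)/def2-SVP in the gas phase. For the whole step we have a reaction energy in electronic energy with zero-point energy between the separate, relaxed molecules of the two sides at ωB97M-V/def2-TZVP//B3LYP-D3(BJ)/def2-SVP in the gas phase that comes to -24.5 kcal/mol. For the climb itself, the calculation arrives at a barrier of 20.3 kcal/mol in electronic energy with zero-point energy above the separated molecules at ωB97M-V/def2-TZVP//B3LYP-D3(BJ)/def2-SVP in the gas phase. The blind forecast of 25.0 kcal/mol for the barrier in electronic energy with zero-point energy above the separated molecules at ωB97M-V/def2-TZVP//B3LYP-D3(BJ)/def2-SVP in the gas phase lies 4.7 kcal/mol over the calculated value.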